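What exactly is drawn, before anything is believed about it? `N#CC[C:6]1=[C:1](C(F)(F)F)[CH2:7][O:2][C:3](=O)[CH2:8]1>>N#CC[C:6]([C:1](C(F)(F)F)=[CH2:7])=[CH2:8].O=[C:3]=[O:2]`. The forecaster thought first of the stable gas molecule leaving, and of the large driving force that its release should supply. As drawn, from left to right, this step is a retro-hetero-Diels-Alder loss of carbon dioxide from a 3,6-dihydro-2-pyranone to a diene.

What can be read off the drawing alone? The ring has six atoms: C6, C1, C7, O2, C3 and C8, in that order. C1 carries the trifluoromethyl group, and C6 carries the cyanomethyl group. The two ring bonds that break are C8-C3 and C7-O2. C8-C6 and C1-C7 each rise to a double bond, C6-C1 drops to a single bond, and O2-C3 gains double-bond character.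

What should the transition state look like, then? The forecaster pictured it as central in geometry between reactant and product. It expected both ring bonds to be stretched there yet still substantially intact. The carbon-oxygen bond was thought to be the more easily cleaved of the two. Even so, the forecaster expected the carbon-carbon distance to be the larger number. The forecaster concluded that the driving force would not spare the barrier, since both bonds should remain substantially intact.

Each of these claims needs its own test, and the lengths come next. What are the bonds at the start? In the calculation the path opens with C8-C3 at 1.52 Å at the reactant end of the path and C7-O2 at 1.42 Å. How far apart have the atoms moved at the saddle point? The optimised structure has C8-C3 at 1.83 Å at the transition state. The forecast of 2.25 Å for C8-C3 was 0.42 Å too long. For the carbon-oxygen bond, the computed distance is C7-O2 at 2.09 Å. The forecast of 2.05 Å for C7-O2 was 0.04 Å too short, which counts as a hit.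

Distances alone leave open how much of each bond remains, and for that a second measure is needed. Bond orders are Wiberg bond orders in the IAO basis and charges are IAO charges, at B3LYP-D3(BJ)/def2-SVP. The carbon skeleton shows a C8-C6 bond order of 1.34 at the transition state, a C1-C7 bond order of 1.47 and a C6-C1 bond order of 1.32. Within the departing fragment the calculation has an O2-C3 bond order of 1.52. And the two bonds that break? The bond order of C8-C3 at the transition state, 0.56, is larger than that of C7-O2, 0.32. Measured against the product, C8-C3 has covered 42% of the way to its product bond order at the transition state, and C7-O2 has covered 67% of the way to its product bond order. The pair comes with a synchronicity of 0.78 at the transition state. On average the two breaking bonds stand at 54% of their change in bond order at the transition state. The blind forecast that the transition state would be central holds: this is a central transition state.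

Does anything lie between the two ends of the path? The path has a single stage. That leaves the energies, and they need a stated convention. Energies are given in free energy (low modes after Grimme, 1 atm) at B3LYP-D3(BJ)/def2-TZVP//B3LYP-D3(BJ)/def2-SVP in the gas phase, unless something else is named, and a barrier is counted from the minimum at the reactant end of the path. How do the two ends compare? The calculation arrives at a reaction energy in free energy (low modes after Grimme, 1 atm) between the minima at the two ends of the path at B3LYP-D3(BJ)/def2-TZVP//B3LYP-D3(BJ)/def2-SVP in the gas phase that comes to -12.0 kcal/mol. And what does it cost to reach the saddle point? The computed answer is a barrier of 35.5 kcal/mol in free energy (low modes after Grimme, 1 atm) above the minimum at the reactant end of the path at B3LYP-D3(BJ)/def2-TZVP//B3LYP-D3(BJ)/def2-SVP in the gas phase. The blind forecast of 38.0 kcal/mol for the barrier in free energy (low modes after Grimme, 1 atm) above the minimum at the reactant end of the path at B3LYP-D3(BJ)/def2-TZVP//B3LYP-D3(BJ)/def2-SVP in the gas phase was 2.5 kcal/mol too high. For steps of this kind the more reliable ωB97M-V/def2-TZVP puts the barrier about 9 kcal/mol higher than B3LYP-D3(BJ)/def2-TZVP does. On the same geometries ωB97M-V/def2-TZVP puts this step's reaction energy about 5 kcal/mol higher than B3LYP-D3(BJ)/def2-TZVP does, which would make it about -7 kcal/mol in free energy.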